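Which bonds change in this step, and how high is its barrier? Start with the groups on the reacting atoms in `C[B-:6](C)([CH2:9][CH:4]=[CH2:7])[N+:1](C)=[CH2:3]>>C[B:6](C)[N:1](C)[CH2:3][CH2:7][CH:4]=[CH2:9]`: B6 carries two methyl groups and an allyl group bonded through C9, and N1 carries one methyl group and the methylene carbon C3. The step drawn here, read from left to right, is a transfer of the allyl group from boron to the imine carbon within the adduct of an allylborane with an imine, over a ring of six, giving an aminoborane. In the reactant `[CH2:7]=[CH:4][CH2:9][B-:6](C)(C)[N+:1](=[CH2:3])C`, B6 has four neighbours and a formal negative charge, N1 has a formal positive charge, and C3 is double-bonded to N1. The allyl group has C4 in its middle and C7 at its terminal methylene end. The new bond C7-C3 forms and C9-B6 breaks. C7-C4 drops to a single bond, C4-C9 rises to a double bond, and N1-C3 drops to a single bond. In the product `[CH2:9]=[CH:4][CH2:7][CH2:3][N:1](C)[B:6](C)C` no formal charge remains, B6 has three neighbours, and a chain runs from N1 through C3, C7 and C4 to a methylene end at C9. Nothing was optimised in a solvent model: the gas-phase geometries are kept, and the energy in such a model is computed on them as they are; the zero of every barrier is the reactant at its lowest located minimum; the level is B3LYP-D3(BJ)/def2-SVP throughout, and the kind of energy is electronic. For this step the calculation gives a barrier of 8.4 kcal/mol in the gas phase and of 10.5 kcal/mol in a conductor-like polarizable continuum model of acetonitrile: a change of +2.1 kcal/mol. Looking at all 192 counted steps of this class, the shifts centre on a median of +2.0 kcal/mol, with eight of ten inside +1.1 kcal/mol to +3.1 kcal/mol; this step belongs to those counted and lies within that span. Should a further step of the class come up, add 2.0 kcal/mol to the value in the gas phase, and the result estimates that step's barrier in the conductor-like model of acetonitrile, plus or minus 1.1 kcal/mol, the span's greatest distance from the median; the margin tells how well the one medium's barrier can stand in for the other's, nothing on the continuum model's accuracy; with 1.1 kcal/mol of margin on 2.0 kcal/mol, eight cases of ten share the sign of the shift, while its size runs from +1.1 kcal/mol to +3.1 kcal/mol: which way is settled, how far is not. Carried out on this step, the rule gives 8.4 kcal/mol plus 2.0 kcal/mol, that is 10.4 kcal/mol, beside 10.5 kcal/mol computed in the conductor-like model of acetonitrile, a distance of 0.1 kcal/mol, inside the margin; had nothing been added, 2.1 kcal/mol would lie between the two. This step's numbers are for its boat transition state.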